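In `COC(=O)C[C@:7]12O[C@H:8]([CH:5]=[CH:3]1)[C:6](C(F)(F)F)=[C:1]2C(F)(F)F>>COC(=O)C[c:7]1o[cH:8][cH:5][cH:3]1.FC(F)(F)[C:6]#[C:1]C(F)(F)F` two bonds have to be broken, C7-C1 and C8-C6, and none has to be made. The reactant has a bicyclic skeleton in which a ring oxygen bridges C7 and C8, the two bridgehead carbons. Two chains of two carbons each also run between these bridgeheads: C3 and C5 on one side, joined by a double bond, and C1 and C6 on the other, also joined by a double bond. C7 bears a methylene group that leads to a methyl ester, and C8 bears a hydrogen. C1 and C6 each bear a trifluoromethyl group. The all-carbon ring has six members, and each of the two rings through the oxygen has five. Breaking C7-C1 and C8-C6 frees C6 and C1 as a two-carbon unit, and C6-C1 rises to a triple bond. That unit is the symmetric alkyne with a trifluoromethyl group on each end. What remains keeps the oxygen between C7 and C8 and becomes a furan ring. In its drawn Kekulé form, C7-C3 and C5-C8 rise to double bonds and C3-C5 drops to a single bond. C7 and C8 are stereocentres as drawn, and the furan ring has none. Every atom of the reactant ends up in one of the two products, so one molecule fragments into two. Read backwards, the drawn change is the addition of the alkyne across C7 and C8 of the furan. The question for this step is how high its barrier stands.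

Each number in a solvent rests on single points at the gas-phase geometries, in electronic energy at B3LYP-D3(BJ)/def2-SVP, and is set against the gas phase; the barrier is counted from the minimum at the reactant end of the path; up to 0.5 kcal/mol counts as about the same. For this fragmentation the calculation gives a barrier of 32.5 kcal/mol in the gas phase. In the conductor-like model acetonitrile raises the barrier by 0.1 kcal/mol and toluene raises it by 0.1 kcal/mol: both count as about the same as in the gas phase. In SMD acetonitrile raises the barrier by 0.5 kcal/mol and toluene raises it by 0.3 kcal/mol: both count as about the same as in the gas phase. The trifluoromethyl groups stay on C6 and C1 and leave with the alkyne. The conductor-like model and SMD lie within 0.5 kcal/mol of each other in the barrier, for each solvent. The methylene group and its ester stay attached to C7 through the step. The charges are IAO charges. The labelled atoms are the carbons C1, C3, C5, C6, C7 and C8, which make up the all-carbon ring of the reactant as drawn, and at them C7-C1 and C8-C6 break, C7-C3 and C5-C8 rise to double bonds, C3-C5 drops to a single bond and C6-C1 rises to a triple bond. Signs aside, the labelled atoms bear 0.11 e more charge at the transition state than at the reactant end of the path. Of every 100 steps computed alike whose labelled atoms bear over 0.10 e more charge, signs aside, at the transition state, acetonitrile in the conductor-like model lowers the barrier in 62, leaves it about the same in 21 and raises it in 17: this step is one of the 21 with about the same barrier; in SMD acetonitrile leaves this step's barrier about the same.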